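`Br[c:8]1[cH:9][cH:5]o[cH:7]1.O=C/[CH:2]=[CH:3]/Cl>>O=C[C@H:2]1[C@@H:7]2O[C@@H:5]([CH:9]=[C:8]2Br)[C@@H:3]1Cl`

`Br[c:8]1[cH:9][cH:5]o[cH:7]1.O=C/[CH:2]=[CH:3]/C(F)(F)F>>O=C[C@@H:2]1[C@H:7]2O[C@H:5]([CH:9]=[C:8]2Br)[C@H:3]1C(F)(F)F`

Taken from left to right as drawn, the one reaction is a Diels-Alder reaction and so is the other.

The one change between the two structures is the group on C3: a chlorine atom in the chloro member, a trifluoromethyl group in the trifluoromethyl member. The left-hand side of each reaction holds two separate molecules. One is a furan, a five-membered ring of one oxygen and four carbons, with bromine on C8. The other is an open-chain alkene with its double bond between C2 and C3 and a formyl group on C2. The right-hand side of each reaction holds one bicyclic molecule: a six-membered carbon ring of C2, C3, C5, C9, C8 and C7, with the furan oxygen bridging C5 and C7. Two bonds form in both members, C5-C3 and C7-C2, and no bond breaks. C3-C2, C5-C9 and C8-C7 each drop to a single bond, and C9-C8 rises to a double bond. On both sides the changed group sits directly on C3, an atom whose bonds change. In the chloro member the chlorine itself is bonded to C3; in the trifluoromethyl member the group's carbon is the atom bonded to C3.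

At neither level is a structure relaxed again: reactants and products stand as optimised at B3LYP-D3(BJ)/def2-SVP; a difference of 1.0 kcal/mol or less is too close to call; above that, the lower reaction energy is the more negative or less positive one; neither the kind of energy nor the medium changes: each number is an electronic reaction energy in the gas phase; right-hand side less left-hand side, taken between the separate, relaxed molecules of the two sides: that is either member's reaction energy.

At M06-2X/def2-TZVP the reaction energy of the chloro member is -10.3 kcal/mol and that of the trifluoromethyl member -14.6 kcal/mol, so that the trifluoromethyl member lies 4.3 kcal/mol lower.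

The chloro member's reaction energy at ωB97M-V/def2-TZVP amounts to -14.2 kcal/mol, the trifluoromethyl member's to -18.1 kcal/mol: a difference of 3.9 kcal/mol, and the trifluoromethyl member lies lower.

The trifluoromethyl member's reaction energy less the chloro member's equals the energy of an exchange on paper, in which the trifluoromethyl member's reaction runs forwards and the chloro member's backwards.

As the level changes, the chloro member's reaction energy shifts by -3.9 kcal/mol, the trifluoromethyl member's by -3.5 kcal/mol; with its sign, the difference is -4.3 kcal/mol before and -3.9 kcal/mol after the change, 0.4 kcal/mol apart.

For this class the count runs over 3,579 pairs, which draw on 3,823 reactions: a pair's difference changes by a median of 0.2 kcal/mol, against 2.6 kcal/mol for a reaction energy alone, both as sizes; in eight pairs out of ten the change is 0.4 kcal/mol or less; ranking is possible at M06-2X/def2-TZVP for 2,149 pairs: at ωB97M-V/def2-TZVP the ranking comes out the same in 2,058, opposite in none, too close to call in 91; this pair is part of that count.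

For a pair of the class that was not counted, estimate the difference at ωB97M-V/def2-TZVP by the one at M06-2X/def2-TZVP; eight times out of ten the two lie within 0.4 kcal/mol; the ranking is kept in 2,058 of 2,149 ranked pairs; the 0.2 kcal/mol of a difference compares with 2.6 kcal/mol for a reaction energy on its own: at least double; whether either level is right in itself, these counts do not say.

Carried over unchanged, this pair's difference would be off by 0.4 kcal/mol, within the 0.4 kcal/mol allowed; and the trifluoromethyl member keeps the lower reaction energy from M06-2X/def2-TZVP to ωB97M-V/def2-TZVP.

How often such an estimate holds was counted on some computed cases of the class; for further cases it may hold less often.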